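The structures as drawn, `Clc1ccc([N:6]=[N+:7]=[N-:2])cc1.CO[C:8]#[C:5]C>>CO[c:8]1[n:6](-c2ccc(Cl)cc2)[n:7][n:2][c:5]1C`, place a para-chlorophenyl ring on N6 at one end of the azide chain, with N2 at the other end, and they place a methoxy group on C8 and a methyl group on C5 of the alkyne.

The step drawn here, read from left to right, is a 1,3-dipolar cycloaddition of an azide to an alkyne.

Two bonds form, N6-C8 and N2-C5. The product `COc1c(C)nnn1-c1ccc(Cl)cc1` is a ring of five atoms, three of them nitrogen, and it carries the aryl, methoxy and methyl groups.

From these structures the forecaster reasoned that the methoxy group would push electron density into the alkyne and make C5 the nucleophilic end. The forecaster judged N2 the matching electrophilic partner for that carbon. That pairing should keep the barrier on the lower side, but both partners would still have to bend out of their linear shapes. The reaction energy should be strongly negative, since two pi bonds and the weak azide linkage would be traded for two sigma bonds and the new ring.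

At the transition state the reacting atoms form a ring of five atoms. What follows is electronic energy at ωB97M-V/def2-TZVP on geometries from B3LYP-D3(BJ)/def2-SVP in the gas phase, with each barrier counted from the separated molecules, wherever nothing else is named. The calculation arrives at a barrier that comes to 19.4 kcal/mol above the separated molecules, in electronic energy at ωB97M-V/def2-TZVP//B3LYP-D3(BJ)/def2-SVP in the gas phase. On the height of the climb, the blind forecast of 22.0 kcal/mol for the barrier in electronic energy above the separated molecules at ωB97M-V/def2-TZVP//B3LYP-D3(BJ)/def2-SVP in the gas phase proved 2.6 kcal/mol too high.

The two partners also form a complex at the reactant end of the path, and that minimum is a second starting point. The same saddle point then carries a barrier that comes to 25.1 kcal/mol above the complex of the two partners, in electronic energy at ωB97M-V/def2-TZVP//B3LYP-D3(BJ)/def2-SVP in the gas phase. The gap between the two zeros is also available for the method that produced the geometries. Counted from the complex of the two partners the barrier in electronic energy at B3LYP-D3(BJ)/def2-SVP in the gas phase is 7.5 kcal/mol higher than counted from the separated molecules. Keep basis-set superposition in mind: with a double-zeta basis, partners that sit close use each other's basis functions, so the complex and the saddle point both come out a few kcal/mol too low relative to the separated molecules.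

Next the structures stay fixed and the method changes. One set of structures, the saddle point and the minima on both sides as optimised at B3LYP-D3(BJ)/def2-SVP, gives a barrier in electronic energy above the separated molecules in the gas phase of 13.6 kcal/mol at B3LYP-D3(BJ)/def2-SVP, 19.6 kcal/mol at ωB97X-D/6-311+G(d,p), 17.9 kcal/mol at ωB97X-D/def2-SVP and 19.4 kcal/mol at ωB97M-V/def2-TZVP. Each move away from the geometry's own method can be stated as a shift. In electronic energy in the gas phase, the change from B3LYP-D3(BJ)/def2-SVP to ωB97X-D/6-311+G(d,p)//B3LYP-D3(BJ)/def2-SVP raises the barrier, counted from the separated molecules, by 6.0 kcal/mol. In electronic energy in the gas phase, the change from B3LYP-D3(BJ)/def2-SVP to ωB97X-D/def2-SVP//B3LYP-D3(BJ)/def2-SVP raises the barrier, counted from the separated molecules, by 4.3 kcal/mol.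

The step ends at the product. The path closes with a -70.3 kcal/mol reaction energy between the minima at the two ends of the path, in electronic energy at ωB97M-V/def2-TZVP//B3LYP-D3(BJ)/def2-SVP in the gas phase. The geometry's own method yields a -67.1 kcal/mol reaction energy between the minima at the two ends of the path, in electronic energy at B3LYP-D3(BJ)/def2-SVP in the gas phase. The calculation also reports a -76.0 kcal/mol reaction energy between the separate, relaxed molecules of the two sides, in electronic energy at ωB97M-V/def2-TZVP//B3LYP-D3(BJ)/def2-SVP in the gas phase. The blind forecast of -60.0 kcal/mol for the reaction energy in electronic energy between the separate, relaxed molecules of the two sides at ωB97M-V/def2-TZVP//B3LYP-D3(BJ)/def2-SVP in the gas phase proved 16.0 kcal/mol too high.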